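Before trusting any barrier, look at what is drawn: `COC(=O)[c:2]1[cH:5][cH:7]o[cH:9]1.c1coc([CH:3]=[O:8])n1>>COC(=O)[C:2]1=[CH:5][C@H:7]2O[C@@H:9]1[O:8][C@@H:3]2c1ncco1`. In the furan ring of `COC(=O)[c:2]1[cH:5][cH:7]o[cH:9]1`, C7 and C9 are the two carbons bonded to the ring oxygen, and each carries a hydrogen. C9 stands next to C2, which bears the ester group; C7 stands next to C5, which carries a hydrogen. In `[O:8]=[CH:3]c1ncco1`, the aldehyde carbon C3 is double-bonded to O8 and bonded directly to the oxazole ring, at the carbon between that ring's nitrogen and oxygen. The two bonds that form are C7-C3 and C9-O8. C3-O8 drops to a single bond, as do C7-C5 and C2-C9, and C5-C2 rises to a double bond.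

The step drawn here, read from left to right, is a hetero-Diels-Alder reaction of a diene with a heterodienophile.

What has to be known next is where any number comes from. The saddle point and the minima on both sides were optimised at B3LYP-D3(BJ)/def2-SVP in gas phase, and every other level is a single point on those geometries. At the saddle point the reacting atoms form a ring of six atoms, and the transition state is exo. How high is the barrier at each level? What energy separates the two sides? And how far does each barrier stand from the one at the geometry's own level?

Energies are given in electronic energy at B3LYP-D3(BJ)/def2-SVP in the gas phase and a barrier is counted from the separated molecules, unless something else is named. The first figure to pin down is a barrier that comes to 23.2 kcal/mol in electronic energy above the separated molecules at B3LYP-D3(BJ)/def2-SVP in the gas phase. The first single point brings a barrier that comes to 26.5 kcal/mol in electronic energy above the separated molecules at B3LYP-D3(BJ)/def2-TZVP//B3LYP-D3(BJ)/def2-SVP in the gas phase. Three further levels remain to be checked. One of them yields a barrier that comes to 20.8 kcal/mol in electronic energy above the separated molecules at M06-2X/6-31G(d)//B3LYP-D3(BJ)/def2-SVP in the gas phase. The second brings a barrier that comes to 22.7 kcal/mol in electronic energy above the separated molecules at M06-2X/6-311+G(d,p)//B3LYP-D3(BJ)/def2-SVP in the gas phase. The third comes out with a barrier that comes to 24.2 kcal/mol in electronic energy above the separated molecules at M06-2X/def2-TZVP//B3LYP-D3(BJ)/def2-SVP in the gas phase.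

Does the product side deserve the same scrutiny? Its figures come in the same sequence of levels. The starting figure is a reaction energy that comes to 8.0 kcal/mol in electronic energy between the separate, relaxed molecules of the two sides at B3LYP-D3(BJ)/def2-SVP in the gas phase. Then comes a reaction energy that comes to 12.1 kcal/mol in electronic energy between the separate, relaxed molecules of the two sides at B3LYP-D3(BJ)/def2-TZVP//B3LYP-D3(BJ)/def2-SVP in the gas phase. Next stands a reaction energy that comes to 0.0 kcal/mol in electronic energy between the separate, relaxed molecules of the two sides at M06-2X/6-31G(d)//B3LYP-D3(BJ)/def2-SVP in the gas phase. After it comes a reaction energy that comes to 3.1 kcal/mol in electronic energy between the separate, relaxed molecules of the two sides at M06-2X/6-311+G(d,p)//B3LYP-D3(BJ)/def2-SVP in the gas phase. The remaining level brings a reaction energy that comes to 4.5 kcal/mol in electronic energy between the separate, relaxed molecules of the two sides at M06-2X/def2-TZVP//B3LYP-D3(BJ)/def2-SVP in the gas phase.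

Now the barrier again: what separates each single point from the geometry's own level? Going from B3LYP-D3(BJ)/def2-SVP to B3LYP-D3(BJ)/def2-TZVP//B3LYP-D3(BJ)/def2-SVP, in electronic energy in the gas phase, raises the barrier, counted from the separated molecules, by 3.3 kcal/mol. Next in the sequence, going from B3LYP-D3(BJ)/def2-SVP to M06-2X/6-31G(d)//B3LYP-D3(BJ)/def2-SVP, in electronic energy in the gas phase, lowers the barrier, counted from the separated molecules, by 2.4 kcal/mol. Finally, going from B3LYP-D3(BJ)/def2-SVP to M06-2X/6-311+G(d,p)//B3LYP-D3(BJ)/def2-SVP, in electronic energy in the gas phase, moves the barrier, counted from the separated molecules, by 0.5 kcal/mol: the two values count as about the same.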